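`COC(OC)[C@H:7]([CH:1]=[CH2:9])[N+:8](C)(C)[O-:3]>>COC(OC)/[CH:7]=[CH:1]/[CH2:9][O:3][N:8](C)C`

`C[N+:8](C)([C@@H:7](c1ccccc1)[CH:1]=[CH2:9])[O-:3]>>C[N:8](C)[O:3][CH2:9]/[CH:1]=[CH:7]/c1ccccc1`

As drawn, from left to right, either reaction is a [2,3]-Meisenheimer rearrangement of an allylic amine oxide.

One group separates the two structures: C7 carries a dimethoxymethyl group, a carbon with one hydrogen and two methoxy groups, in the dimethoxymethyl member, and a phenyl ring in the phenyl member. All other atoms and bonds are the same in the two reactants. In each reactant, N8 has a positive formal charge and is bonded to two methyl groups, to C7 and to O3, which has a negative formal charge. Besides the varied group and N8, C7 bears a hydrogen and the vinyl group made up of C1 and the terminal methylene carbon C9. In both reactions, the C9-O3 bond forms and the C7-N8 bond breaks. C1-C7 rises to a double bond, and C9-C1 drops to a single bond. The varied group sits directly on C7, an atom of the breaking bond, and it stays there. Each product is a neutral open-chain hydroxylamine ether: N8 carries the two methyl groups and is bonded to O3, O3 is bonded to C9, and C9 is bonded to C1. The alkene between C1 and C7 is drawn trans.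

One set of geometries, from the gas phase, serves both media; all barriers here are electronic energies from one level, B3LYP-D3(BJ)/def2-SVP; either member's barrier starts from the reactant at its lowest located minimum; a gap is called only where it is larger than 1.0 kcal/mol. In the gas phase the barrier is 8.9 kcal/mol for the dimethoxymethyl member and 6.0 kcal/mol for the phenyl member: the two lie 2.9 kcal/mol apart, and the phenyl member has the lower barrier. The dimethoxymethyl member comes to a barrier of 13.2 kcal/mol in a conductor-like polarizable continuum model of acetonitrile, the phenyl member to one of 8.3 kcal/mol; between the two lies a gap of 4.9 kcal/mol, the phenyl member being the lower. With the change of medium the dimethoxymethyl member's barrier moves by +4.3 kcal/mol and the phenyl member's by +2.3 kcal/mol; with its sign, as the phenyl member's barrier less the dimethoxymethyl member's, the gap reads -2.9 kcal/mol and then -4.9 kcal/mol: a move of 2.0 kcal/mol. Taking the counted pairs of the class together, 128 pairs of 81 reactions, a barrier's move has a median size of 4.5 kcal/mol, a gap's move one of 0.8 kcal/mol, and eight of ten gaps move by no more than 1.3 kcal/mol; the order that is called in the gas phase, in 64 pairs, stands in the conductor-like model of acetonitrile in 56, is turned round in none and is too close to call in 8; this pair is among those counted. With a further pair of the class in view, the gap in the conductor-like model of acetonitrile is usually found within 1.3 kcal/mol of the gap in the gas phase; a barrier by itself moves by 4.5 kcal/mol in the median, at least twice as far as a gap (0.8 kcal/mol); the 1.3 kcal/mol comes from the spread of the gaps' moves and says nothing of the error of the continuum model. Worked on this pair: a move of 2.0 kcal/mol, beyond the allowance of 1.3 kcal/mol; the order of the two holds, with the phenyl member the lower in the gas phase as in the conductor-like model of acetonitrile.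

How often such an estimate holds was counted on some computed cases of the class; for further cases it may hold less often.

On the same geometries the more reliable ωB97M-V/def2-TZVP gives gas-phase barriers of 19.9 kcal/mol for the dimethoxymethyl member and 15.5 kcal/mol for the phenyl member.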